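`COC(=O)[c:7]1c(=O)o[cH:8][cH:6][cH:3]1.CC(=O)N[CH:5]=[CH2:9]`

At C7 of `COC(=O)[c:7]1c(=O)o[cH:8][cH:6][cH:3]1` sits a methyl ester group; the ring neighbours of C7 are the lactone carbonyl carbon on one side and C3, which carries a hydrogen, on the other. C8, the other reacting carbon of this ring, carries a hydrogen and is bonded directly to the ring oxygen; its remaining ring neighbour is C6, also with a hydrogen. The ring itself is a six-membered lactone, with the carbonyl group and the ring oxygen side by side. In `CC(=O)N[CH:5]=[CH2:9]`, C5 bears the nitrogen of an acetylamino group and one hydrogen, and C9 is a methylene end. No hydrogen stands on C7, whereas C8, C5 and C9 all carry hydrogen. The reaction as drawn joins these two molecules: `COC(=O)[c:7]1c(=O)o[cH:8][cH:6][cH:3]1.CC(=O)N[CH:5]=[CH2:9]>>COC(=O)[C@@:7]12C(=O)O[C@@H:8]([CH:6]=[CH:3]1)[C@H:5](NC(C)=O)[CH2:9]2`. As drawn, from left to right, this step is a Diels-Alder reaction of a 2-pyrone with an alkene.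

Two bonds form: C7-C9 joins the ester-bearing ring carbon to the methylene end of the alkene, and C8-C5 joins the ring carbon beside the oxygen to the carbon that bears the nitrogen. No bond breaks as drawn. C7-C3 drops to a single bond and C6-C8 drops to a single bond, while C3-C6 rises to a double bond. The alkene's C9-C5 drops to a single bond. The product `COC(=O)[C@@:7]12C(=O)O[C@@H:8]([CH:6]=[CH:3]1)[C@H:5](NC(C)=O)[CH2:9]2` is a bridged bicyclic lactone. C7 and C8 are its bridgeheads, joined by three two-atom bridges: the lactone carbonyl carbon and oxygen, C3 and C6 with their double bond, and C9 and C5. A new all-carbon ring of six atoms appears in the product. C7 now bears the ester group, the lactone carbonyl carbon, C3 and C9, and carries no hydrogen. C8 bears the ring oxygen, C6, C5 and a hydrogen. The acetylamino group stays on C5, the bridge carbon next to C8, and the methylene carbon C9 stands next to C7. The drawing specifies the configuration at C7, C8 and C5.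

At B3LYP-D3(BJ)/def2-SVP in the gas phase: electronic energies, counted from the complex of the two partners; a bond's progress is the share made of its change in Wiberg bond order between the path's two ends. The step has a barrier of 28.8 kcal/mol and a reaction energy of -9.5 kcal/mol. The saddle point in numbers: C7-C9 2.14 Å (bond order 0.43) and C8-C5 2.16 Å (bond order 0.40). 44%: so far, on the mean, the two forming bonds have come at the saddle point; over 181 steps of the class, computed alike, the median is 40%, and the middle eight tenths run from 37% to 43%: this step lies at the upper edge of that span, within a point of its end. Halved at the median of their reaction energies, -14.4 kcal/mol, these steps show a median of 40% at the saddle points of the more downhill half and of 41% in the other half: within a point of each other: in this class the two halves do not part; this step is of the less downhill half. Beside two other classes computed alike, from the most downhill on, each with its median reaction energy and the median of how far the bonds have come at its saddle points: a 1,5-electrocyclisation of a C-vinyl nitrile ylide, 73 steps: -42.9 kcal/mol, 25%; this step's class, 181 steps: -14.4 kcal/mol, 40%; a loss of carbon dioxide from a 1,3,4-oxadiazol-2(3H)-one to a nitrile imine, 98 steps: +38.4 kcal/mol, 69%. In this step's class the bonds have come within 3 points of the class's median in eight of ten or more of the steps: so much to allow for on a next step of the class. With the geometries unchanged, a better level, ωB97M-V/def2-TZVP, gives this step a reaction energy of -19.2 kcal/mol. At ωB97M-V/def2-TZVP the median reaction energy for this step's class would be about -21 kcal/mol in place of -14.4 kcal/mol. At ωB97M-V/def2-TZVP the median reaction energy for the 1,5-electrocyclisation of a C-vinyl nitrile ylide would be about -51 kcal/mol in place of -42.9 kcal/mol.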